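In the reactant `O=[S@:7](C(F)F)[O:4][CH2:2][C:3]#[CH:5]`, S7 bears a difluoromethyl group and a doubly bonded oxygen, and O4 joins it to C2, the methylene carbon of a propargyl group; C2 is bonded to C3, and C3 is triply bonded to C5, the terminal carbon, which carries one hydrogen. The product is `O=[S:7](C(F)F)([CH:5]=[C:3]=[CH2:2])=[O:4]`. As drawn, from left to right, this step is a [2,3] rearrangement of a propargyl sulfinate to an allenyl sulfone. Between these two structures, C2-O4 breaks and C5-S7 forms. At the saddle point the reacting atoms form a ring of five atoms: S7, O4, C2, C3 and C5. O4-S7 rises to a double bond, and C3-C2 rises to a double bond. C5-C3, a triple bond in the reactant, is a double bond in the product, where C5, C3 and C2 make up the allene, with C2 a terminal methylene. S7 now bears two oxygens, C5 and the difluoromethyl group. Gas phase, electronic energies, barriers from the reactant at its lowest located minimum; the geometries come from B3LYP-D3(BJ)/def2-SVP. 36.7 kcal/mol at B3LYP-D3(BJ)/def2-SVP, 29.9 kcal/mol at B3LYP-D3(BJ)/def2-TZVP: this step's barrier moves by -6.8 kcal/mol between the two. In its class the 85 steps computed alike have a median move of -6.2 kcal/mol; eight of ten moves range from -7.2 kcal/mol to -5.6 kcal/mol: this step lies inside that span. For a next step of this class computed alike, add the class's median to its barrier at B3LYP-D3(BJ)/def2-SVP and allow 1.0 kcal/mol either way for the barrier at B3LYP-D3(BJ)/def2-TZVP: eight of ten or more of the steps counted came within the allowance. If nothing is added, this step's barrier at B3LYP-D3(BJ)/def2-SVP is 6.8 kcal/mol off the one at B3LYP-D3(BJ)/def2-TZVP; the median puts the sum at 30.5 kcal/mol, a distance of 0.6 kcal/mol: within the allowance. This step is itself among the 85 steps counted.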